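`Br[C:4]([CH:9]=[CH2:6])=[CH2:3].C1CC1[CH:2]=[O:8]>>Br[C:4]1=[CH:9][CH2:6][O:8][C@@H:2](C2CC2)[CH2:3]1`

`Br[C:4]([CH:9]=[CH2:6])=[CH2:3].COC(=O)[CH:2]=[O:8]>>COC(=O)[C@@H:2]1[CH2:3][C:4](Br)=[CH:9][CH2:6][O:8]1`

The two reactions drawn here belong to one class: read from left to right, each is a hetero-Diels-Alder reaction of a diene with a heterodienophile.

One change between the two drawings: the group on C2. The cyclopropyl member has a cyclopropyl ring there, the methoxycarbonyl member a methoxycarbonyl group, and each is attached straight to C2, an atom that gains a bond. The diene is one molecule in both: a four-carbon chain C3, C4, C9, C6 with bromine on C4 and double bonds C3-C4 and C9-C6. The partner in each is an aldehyde, with C2 doubly bonded to O8; in the methoxycarbonyl member the group brings a second carbonyl, an ester one, which stays as drawn. Same bookkeeping for both reactions. Two bonds form: C3-C2 and C6-O8. C2-O8 drops to a single bond, and so do C3-C4 and C9-C6, while C4-C9 rises to a double bond. No bond breaks outright. Each product is a six-membered ring of five carbons and one oxygen. Going round it: O8, C2, C3, C4, C9, C6, back to O8. Bromine stays on C4, on the ring's one double bond, and the varied group stays on C2, next to the ring oxygen.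

Gaps of 1.0 kcal/mol or less are left uncalled; both media are asked on one set of geometries, optimised in the gas phase; a barrier means, for both members, the height above the separated molecules; every barrier below is an electronic energy at B3LYP-D3(BJ)/def2-SVP. The members are compared by their exo transition states, and the endo ones are left out. The cyclopropyl member's barrier stands at 23.9 kcal/mol and the methoxycarbonyl member's at 12.2 kcal/mol in the gas phase; between the two lies a gap of 11.7 kcal/mol, the methoxycarbonyl member being the lower. In a conductor-like polarizable continuum model of toluene the barrier is 24.4 kcal/mol for the cyclopropyl member and 12.8 kcal/mol for the methoxycarbonyl member; the methoxycarbonyl member's is the lower by 11.6 kcal/mol. The change from the gas phase to the conductor-like model of toluene moves the cyclopropyl member's barrier by +0.5 kcal/mol and the methoxycarbonyl member's by +0.6 kcal/mol; the methoxycarbonyl member's barrier less the cyclopropyl member's makes a gap of -11.7 kcal/mol before the change and of -11.6 kcal/mol after, a move of 0.1 kcal/mol. Taking the counted pairs of the class together, 507 pairs of 515 reactions, the sizes of the moves have these medians: 0.5 kcal/mol for a barrier, 0.3 kcal/mol for a gap; for eight of ten gaps the move is 0.7 kcal/mol or less; among the 355 pairs with a called gap in the gas phase the order is the same in the conductor-like model of toluene for 337, the other way round for none and too close to call for 18; this pair is one of those counted. For a further pair of this class, the gap in the gas phase stands for the gap in the conductor-like model of toluene, give or take 0.7 kcal/mol in eight cases of ten; against a gap's 0.3 kcal/mol, a barrier's own median move is 0.5 kcal/mol: more, but not twice as much; how true the continuum model is lies outside these numbers. With 0.1 kcal/mol, the move of this pair's gap lies within the 0.7 kcal/mol that eight of ten keep; the pair's order holds: the methoxycarbonyl member has the lower barrier in the gas phase and in the conductor-like model of toluene.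

How often such an estimate holds was counted on some computed cases of the class; for further cases it may hold less often.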